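`C1CC1[CH2:6][OH:9].CC/[CH:5]=[N:3]/C`

What sits on the reacting atoms? C6 carries a cyclopropyl ring and the oxygen O9. C5 carries an ethyl group, and N3 carries a methyl group. C5 and N3 are joined by a double bond. The reaction as drawn is `C1CC1[CH2:6][OH:9].CC/[CH:5]=[N:3]/C>>C1CC1[CH:6]=[O:9].CC[CH2:5][NH:3]C`.

The step drawn here, read from left to right, is an uncatalysed transfer of two hydrogens from an alcohol to an imine.

H6-C6 and O9-H9 break. H6-C5 and H9-N3 form. C6-O9 rises to a double bond. C5-N3 drops to a single bond.

How hard should this be? The forecaster reasoned that H6 would move with hydride-like character toward C5, and that H9 would move as a proton toward N3. It reasoned that the two transfers should reinforce each other. The forecaster thought that breaking H6-C6 and O9-H9 at once would demand a tight geometry. It reasoned that no metal or acid would be there to polarize the partners. The forecaster judged that the effects of the cyclopropyl ring and the alkyl groups would roughly cancel.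

The energy balance comes next. The forecaster reasoned that oxidising the alcohol would cost energy, and that saturating the imine would release slightly more. It expected conjugation of the cyclopropyl ring with the new carbonyl to tip the balance toward the products. It concluded that the step should release energy overall.

Now I fix my convention. Unless something else is named, barriers are counted from the separated molecules and given in electronic energy, in the gas phase, at ωB97M-V/def2-TZVP//B3LYP-D3(BJ)/def2-SVP.

I commit to the bare electronic energy as my starting number. The calculation finds a barrier that comes to 29.2 kcal/mol in electronic energy above the separated molecules at ωB97M-V/def2-TZVP//B3LYP-D3(BJ)/def2-SVP in the gas phase. The blind forecast of 38.0 kcal/mol for the barrier in electronic energy above the separated molecules at ωB97M-V/def2-TZVP//B3LYP-D3(BJ)/def2-SVP in the gas phase turned out 8.8 kcal/mol too high.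

Next I go through the kinds of energy. With zero-point energy I write down a barrier that comes to 27.1 kcal/mol in electronic energy with zero-point energy above the separated molecules at ωB97M-V/def2-TZVP//B3LYP-D3(BJ)/def2-SVP in the gas phase. Enthalpy brings a barrier that comes to 26.5 kcal/mol in enthalpy above the separated molecules at ωB97M-V/def2-TZVP//B3LYP-D3(BJ)/def2-SVP in the gas phase. Free energy brings a barrier that comes to 39.2 kcal/mol in free energy (harmonic, 1 atm) above the separated molecules at ωB97M-V/def2-TZVP//B3LYP-D3(BJ)/def2-SVP in the gas phase.

Then the soft vibrations. The treatment of low modes after Grimme places each vibration's entropy between that of a harmonic oscillator and that of a free rotor, closer to the rotor the softer the vibration, while zero-point energy and enthalpy stay harmonic. That treatment gives a barrier that comes to 40.0 kcal/mol in free energy (low modes after Grimme, 1 atm) above the separated molecules at ωB97M-V/def2-TZVP//B3LYP-D3(BJ)/def2-SVP in the gas phase.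

The standard state is my last switch. The harmonic treatment now gives a barrier that comes to 37.3 kcal/mol in free energy (harmonic, 1 M) above the separated molecules at ωB97M-V/def2-TZVP//B3LYP-D3(BJ)/def2-SVP in the gas phase. The treatment after Grimme now gives a barrier that comes to 38.1 kcal/mol in free energy (low modes after Grimme, 1 M) above the separated molecules at ωB97M-V/def2-TZVP//B3LYP-D3(BJ)/def2-SVP in the gas phase.

Now I move the zero. The two partners can start apart, or they can start as a complex. From the complex, the step needs a barrier that comes to 36.6 kcal/mol in electronic energy above the complex of the two partners at ωB97M-V/def2-TZVP//B3LYP-D3(BJ)/def2-SVP in the gas phase. The free-energy count from that complex shows a barrier that comes to 35.5 kcal/mol in free energy (harmonic, 1 M) above the complex of the two partners at ωB97M-V/def2-TZVP//B3LYP-D3(BJ)/def2-SVP in the gas phase.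

Last, I ask where the step leads. The smaller basis shows a reaction energy that comes to -2.5 kcal/mol in electronic energy between the minima at the two ends of the path at B3LYP-D3(BJ)/def2-SVP in the gas phase. The path has a reaction energy that comes to -2.9 kcal/mol in electronic energy between the minima at the two ends of the path at ωB97M-V/def2-TZVP//B3LYP-D3(BJ)/def2-SVP in the gas phase. The two sides show a reaction energy that comes to -5.6 kcal/mol in electronic energy between the separate, relaxed molecules of the two sides at ωB97M-V/def2-TZVP//B3LYP-D3(BJ)/def2-SVP in the gas phase. The blind forecast of -3.0 kcal/mol for the reaction energy in electronic energy between the separate, relaxed molecules of the two sides at ωB97M-V/def2-TZVP//B3LYP-D3(BJ)/def2-SVP in the gas phase turned out 2.6 kcal/mol too high.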